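The forecaster could see the two drawn structures, the bonds that change, and the kind of calculation that had been asked for. It could see no energy, no length and no bond order. The reactant is `[H]/[N:6]=[C:7](\[CH:4]=O)[CH:2]=[C:9]=[NH:8]` and the product is `[H]/[N:8]=[C:9](/[CH:4]=O)[CH:2]=[C:7]=[NH:6]`.

Read off the drawings, the formyl carbon C4 is bonded to C7 in the reactant and to C9 in the product. So C7-C4 breaks and C4-C9 forms. C2 is bonded to both C7 and C9 on each side, and each of these two carbons carries a nitrogen, N6 on C7 and N8 on C9. The atoms C4, C7, C2 and C9 make up a ring of four atoms at the transition state. In the reactant the imine carbon is C7 and the cumulated carbon is C9. In the product the two carbons have swapped these roles.

The forecaster mistook reactant and product for one compound with the labels exchanged, whereas they are drawn as geometric isomers, the reactant with a Z imine and the product with an E imine. It concluded that the transition state should therefore be symmetric, and that it should be central between the two sides. It expected the forming and the breaking carbon-carbon contact to have equal length. Both contacts should be stretched but bonding, the forecaster thought, and it guessed one common distance for the two.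

On the height of the barrier the forecaster argued from two sides. It expected the carbonyl group of the migrating carbon to take up electron density from the three-carbon frame, and it thought that this would ease the shift compared with that of a plain alkyl group. It also expected the nitrogens to steady whatever charges would build up. Against that, the forecaster judged that the four-membered arrangement would cost energy. It reasoned that a carbon-carbon single bond would have to give before its replacement could pay back.

The energies are electronic energies at B3LYP-D3/TZVP in the gas phase, each side as the set optimised it: the energies and the saddle point come from the RGD1 data set, which assigned the saddle point to this reaction with a trained classifier and reports no path followed from it at a DFT level. Ours are the bond orders (Wiberg, IAO basis) and the IAO charges, at B3LYP-D3(BJ)/def2-SVP on the set's geometries.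

Now to the saddle point, beginning with the two contacts of the formyl carbon. The calculation gives lengths of 1.99 Å for C4-C9 and 1.97 Å for C7-C4 at the transition state. For the same two contacts it gives a C4-C9 bond order of 0.40 and a C7-C4 bond order of 0.40. On how much of the change this is: the two forming and breaking bonds have made 50% of their change in bond order on average. The frame is the next thing to look at. Here the calculation gives a C7-C2 bond order of 1.36 and a C2-C9 bond order of 1.33. For the two carbon-nitrogen bonds it gives a C7-N6 bond order of 1.95 and an N8-C9 bond order of 1.96. The charges on the two frame carbons come out as 0.23 e on C7 and 0.23 e on C9.

Then the energies. The calculation gives a 62.9 kcal/mol barrier above the reactant. Between the two sides it gives a reaction energy that comes to 0.0 kcal/mol. For the way back it gives a 62.9 kcal/mol reverse barrier above the product.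

That leaves the four items to be checked one by one. On the position of the transition state: the blind forecast that the transition state would be central holds: the saddle point is central. On the forming bond: the blind forecast of 2.10 Å for C4-C9 at the transition state came out 0.11 Å too long, which counts as a hit. On the breaking bond: the forecast of 2.10 Å for C7-C4 came out 0.13 Å too long, which counts as a hit. On the barrier: the blind forecast of 38.0 kcal/mol for the barrier came out 24.9 kcal/mol too low.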